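Cyanomethyl member: `C=C/[CH:2]=[N+:5](/C)[CH2-:1].N#CC[CH:7]=[CH2:8]>>C=C[C@@H:2]1[N:5](C)[CH2:1][C@@H:7](CC#N)[CH2:8]1`

Methylseleno member: `C=C/[CH:2]=[N+:5](/C)[CH2-:1].C[Se][CH:7]=[CH2:8]>>C=C[C@@H:2]1[N:5](C)[CH2:1][C@@H:7]([Se]C)[CH2:8]1`

The two reactions shown share their class: either one, taken from left to right as drawn, is a 1,3-dipolar cycloaddition of an azomethine ylide to an alkene.

Same in both: the left-hand side holds one azomethine ylide, with a double bond between C2 and N5, a formal positive charge on N5 and a formal negative charge on C1, and next to it an alkene whose double bond joins C7 to the terminal carbon C8. The right-hand side of each is a single molecule with no formal charges, built around a saturated five-membered ring of C2, N5, C1, C7 and C8. Two bonds form, the same pair in both members: C2-C8 and C1-C7. Gone are the two double bonds: C2-N5 drops to a single bond, and C8-C7 drops to a single bond. Now the one group that differs. In the cyanomethyl member, C7 carries a methylene carbon bearing the cyano group; in the methylseleno member, C7 carries a selenium atom bearing a methyl group. Note for later: the group sits directly on an atom whose bonds change, on both sides. On the left, C7 is an alkene carbon; on the right, it is a ring carbon bonded to C1 and C8.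

Only the medium changes; the reaction energies stay electronic and at B3LYP-D3(BJ)/def2-SVP; two reaction energies within 1.0 kcal/mol of each other are too close to call; otherwise the more negative one is named as the lower; for both members the reaction energy is taken between the separate, relaxed molecules of the two sides, right-hand side less left-hand side; the four numbers rest on the structures optimised in the gas phase. The reaction energies in the gas phase are -61.8 kcal/mol (the cyanomethyl member) and -59.7 kcal/mol (the methylseleno member); the difference comes to 2.1 kcal/mol, and the lower value belongs to the cyanomethyl member. The cyanomethyl member has a reaction energy of -58.8 kcal/mol in a conductor-like polarizable continuum model of acetonitrile, the methylseleno member one of -56.4 kcal/mol; the two differ by 2.4 kcal/mol, with the cyanomethyl member the lower. The difference, the methylseleno member's reaction energy less the cyanomethyl member's, is itself a reaction energy: that of a formal exchange, the methylseleno member's reaction run forwards and the cyanomethyl member's run backwards. The cyanomethyl member's reaction energy shifts by +3.0 kcal/mol between the gas phase and the conductor-like model of acetonitrile; the methylseleno member's shifts by +3.3 kcal/mol: the difference goes from +2.1 kcal/mol to +2.4 kcal/mol, a change of 0.3 kcal/mol. From 354 reactions of this class 381 pairs were formed and counted: by size, reaction energies shift by 4.3 kcal/mol in the median and differences change by 0.5 kcal/mol; eight in ten differences change by no more than 1.0 kcal/mol; a lower member is named in the gas phase in 298 pairs; in the conductor-like model of acetonitrile that member stays lower in 280, gives way in none, and the call is too close in 18; this pair was itself counted. For a pair of the class that was not counted, carry the difference in the gas phase over unchanged; eight times out of ten the difference in the conductor-like model of acetonitrile lies within 1.0 kcal/mol of that; the ranking is kept in 280 of 298 ranked pairs; one reaction energy alone shifts by 4.3 kcal/mol in the median, at least double the 0.5 kcal/mol of a difference; whether the continuum model is right in itself, these counts do not say. This pair's own difference changes by 0.3 kcal/mol between the two settings, within the rule's 1.0 kcal/mol; the ranking is the same both times: the cyanomethyl member lies lower in the gas phase and in the conductor-like model of acetonitrile.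

How often such an estimate holds was counted on some computed cases of the class; for further cases it may hold less often.

On the same geometries the more reliable ωB97M-V/def2-TZVP gives gas-phase reaction energies of -69.8 kcal/mol for the cyanomethyl member and -68.2 kcal/mol for the methylseleno member.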